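Let us start with what is on the board. One partner is `CCC=O`, drawn with labels as `C[CH2:2][CH:7]=[O:4]`: an aldehyde whose carbonyl carbon is C7 and whose oxygen is O4. Next to C7 sits C2, and C2 carries a methyl group and the hydrogen H2. The other partner is `C=O`, with labels `[O:1]=[CH2:8]`: nothing but a carbonyl group, O1 on C8, with hydrogens on the carbon. The product is `[CH3:8][O:1][CH:7]1[O:4][CH:2]1C`. In it C2, O4 and C7 make a three-membered ring, the methyl group is still on C2, and C7 bears a methoxy group built from O1, C8 and the hydrogen that has moved.

Now we read off the bonds. C2-H2 breaks. C8-H2 forms, C7-O1 forms, and C2-O4 closes the small ring. C7-O4 drops to a single bond, and C8-O1 drops to a single bond as well. At the transition state the reacting atoms form a ring of six atoms.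

What would one say from the drawing alone? A forecaster reasoned that the hydrogen has to travel to an uncharged carbonyl carbon with neither acid nor base to assist. It reasoned further that two carbonyl groups are given up for an ether and a small ring, so the barrier should be very high for carbonyl chemistry. On timing, the forecaster thought that the hydrogen shift and the attack of O1 on C7 belong to one coupled event and should advance first. The closure of O4 onto C2 was expected only afterwards, so that C8-H2 would change before C2-O4. The forecaster judged the product to be high in energy, so the transition state should be late. With hydrogen transfer and ring closure set apart like this, the path was expected to run in two stages.

Before we walk along the path, two conventions. For the energies, barriers are counted from the complex of the two partners; unless something else is named they are given in electronic energy, in the gas phase, at B3LYP-D3(BJ)/def2-SVP. For the bonds, the bond orders are of Wiberg's kind, in the IAO basis.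

We begin at the reactant end and look at where H2 sits and how far the two oxygens stand from their new carbon neighbours: 2% into the stretch of the path in which the bonds change, the electronic energy at B3LYP-D3(BJ)/def2-SVP in the gas phase stands at 27.3 kcal/mol above the complex of the two partners; C8-H2 is 1.91 Å long (bond order 0.04), C2-O4 is 2.34 Å long (0.07), C7-O1 is 2.00 Å long (0.15), C2-H2 is 1.11 Å long (0.90).

Where on this stretch is the top? In the calculation, the transition state comes at 47% of the stretch of the path in which the bonds change. The climb comes out as a barrier of 66.4 kcal/mol in electronic energy above the complex of the two partners at B3LYP-D3(BJ)/def2-SVP in the gas phase. On the same geometries, the second level yields a barrier of 70.7 kcal/mol in electronic energy above the complex of the two partners at ωB97M-V/def2-TZVP//B3LYP-D3(BJ)/def2-SVP in the gas phase. As to the height, the blind forecast of 65.0 kcal/mol for the barrier in electronic energy above the complex of the two partners at B3LYP-D3(BJ)/def2-SVP in the gas phase lies 1.4 kcal/mol under the calculated value and counts as a hit. Regarding the place of the saddle point, the blind forecast that the transition state would be late does not hold: judged by how far the bond changes have come, the transition state is central.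

Next we go to the product end and look again at the same four bonds, the small ring above all: 99% into the stretch of the path in which the bonds change, the electronic energy at B3LYP-D3(BJ)/def2-SVP in the gas phase stands at 31.9 kcal/mol above the complex of the two partners; C8-H2 is 1.10 Å long (bond order 0.94), C2-O4 is 1.74 Å long (0.80), C7-O1 is 1.40 Å long (0.93), C2-H2 is 2.23 Å long (0.01).

Do the bonds change one after the other? As for the oxygens and their new carbon neighbours, along the path C7-O1 changes before C2-O4. Between the hydrogen and the ring closure, the blind forecast that C8-H2 would change before C2-O4 along the path has the numbers leaning for it: near the product end they put C8-H2 ahead, though not by enough on every measure for a firm call. The forecast that the path would run in two stages does not hold: along the path the bonds change in one stage.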